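The question is this: for the step `C=[CH:6][O:4][CH2:5][N:1](C)CN>>[O:4]=[CH2:5].C=[CH:6][N:1](C)CN`, what changes at the reacting atoms, what barrier does the calculation give, and where does that barrier stand in the class of the step? N1-C6 has to be made, C6-O4 and C5-N1 have to be broken, and C5-O4 rises to a double bond. What changes in this step is this: a carbon-nitrogen bond forms, a carbon-nitrogen bond breaks, a carbon-oxygen bond breaks and a carbon-oxygen single bond becomes a double bond; the class of this step holds steps that start from one molecule, taken from two public data sets and computed anew, that share one pattern of such changes with it. The class takes in which changing bonds share an atom and leaves out all else in a structure; in size the members go up to 10 non-hydrogen atoms. The reactant is one open-chain molecule, a vinyl ether whose oxygen O4 links C6 to C5. C6 is the inner carbon of the vinyl group: it bears one hydrogen and is double-bonded to a terminal methylene carbon. C5 is a methylene carbon standing between O4 and N1. N1 is a tertiary amine nitrogen: beside C5 it carries a methyl group and an aminomethyl group. The reacting atoms lie in the chain C6, O4, C5, N1, and N1-C6 joins the two ends of this chain; at the saddle point they form a ring of four atoms. The step divides the molecule in two. One product is formaldehyde, `[CH2:5]=[O:4]`, with C5 now double-bonded to O4. The other, `C=[CH:6][N:1](C)CN`, has the vinyl group on N1 through the new bond N1-C6. Both barriers are electronic energies in the gas phase, counted from the minimum at the reactant end of the path, on geometries from B3LYP-D3(BJ)/def2-SVP. This step's barrier is 56.1 kcal/mol at B3LYP-D3(BJ)/def2-SVP and 53.0 kcal/mol at ωB97M-V/def2-TZVP: it moves by -3.1 kcal/mol. Eight of ten of the 128 steps of its class computed alike show a move between -1.4 kcal/mol and +4.9 kcal/mol, with a median of +1.0 kcal/mol: this step lies under the lower end of that span. The class's median move, +1.0 kcal/mol, is smaller than the allowance, so it is the allowance that counts; take the barrier at B3LYP-D3(BJ)/def2-SVP of a next step computed alike and add the median of its class; the barrier at ωB97M-V/def2-TZVP should lie within 3.9 kcal/mol of that: in the class itself that held for eight of ten or more of the steps. This step's own barriers, 56.1 kcal/mol at B3LYP-D3(BJ)/def2-SVP and 53.0 kcal/mol at ωB97M-V/def2-TZVP, differ by 3.1 kcal/mol; the class's median added gives a sum of 57.1 kcal/mol, 4.1 kcal/mol away: outside the allowance; for this one step adding the median widens the miss. This step is one of the 128 steps counted.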